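`CC(C)C[CH2:5][CH2:4][N+:8](C)(C)[O-:1]`

Notes to self on this elimination. C4 is a methylene group bonded to N8, and N8 has a formal positive charge, two methyl groups and O1, which has a formal negative charge. The neighbouring carbon, C5, carries H5 and an isobutyl group. The whole change is `CC(C)C[CH2:5][CH2:4][N+:8](C)(C)[O-:1]>>CC(C)C[CH:5]=[CH2:4].C[N:8](C)[OH:1]`. H5-O1 forms, H5-C5 breaks, C4-N8 breaks, and C5-C4 rises to a double bond. That leaves the alkene `C=CCC(C)C` and the hydroxylamine `CN(C)O`.

What should one expect from the structures alone? The forecaster reasoned that O1 would pick up H5 in a single concerted step. It thought that the step would create no charge separation of its own. The forecaster also thought that the isobutyl group would do nothing to activate H5. For the energy of the whole reaction, the forecaster reasoned that losing the charged nitrogen-oxygen unit should pay, and that the new double bond should pay as well. Breaking the two bonds should cost something, and the forecaster expected the gain to outweigh that cost.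

Time for numbers. Unless something else is named, an energy here is an electronic energy at ωB97M-V/def2-TZVP on geometries from B3LYP-D3(BJ)/def2-SVP in the gas phase, and a barrier is counted from the reactant at its lowest located minimum. The saddle point sits at a barrier of 28.8 kcal/mol in electronic energy above the reactant at its lowest located minimum at ωB97M-V/def2-TZVP//B3LYP-D3(BJ)/def2-SVP in the gas phase. As for the climb, the blind forecast of 30.0 kcal/mol for the barrier in electronic energy above the reactant at its lowest located minimum at ωB97M-V/def2-TZVP//B3LYP-D3(BJ)/def2-SVP in the gas phase was 1.2 kcal/mol too high, which counts as a hit. The two sides of the reaction are separated by a reaction energy in electronic energy between the separate, relaxed molecules of the two sides at ωB97M-V/def2-TZVP//B3LYP-D3(BJ)/def2-SVP in the gas phase that comes to 6.4 kcal/mol. The blind forecast of -10.0 kcal/mol for the reaction energy in electronic energy between the separate, relaxed molecules of the two sides at ωB97M-V/def2-TZVP//B3LYP-D3(BJ)/def2-SVP in the gas phase was 16.4 kcal/mol too low.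

Now the same saddle point in other kinds of energy. Zero-point energy is the vibrational energy that a molecule keeps even at absolute zero. Adding it gives a barrier of 24.4 kcal/mol in electronic energy with zero-point energy above the reactant at its lowest located minimum at ωB97M-V/def2-TZVP//B3LYP-D3(BJ)/def2-SVP in the gas phase. Enthalpy brings a barrier of 24.4 kcal/mol in enthalpy above the reactant at its lowest located minimum at ωB97M-V/def2-TZVP//B3LYP-D3(BJ)/def2-SVP in the gas phase. Free energy brings a barrier of 24.8 kcal/mol in free energy (harmonic, 1 atm) above the reactant at its lowest located minimum at ωB97M-V/def2-TZVP//B3LYP-D3(BJ)/def2-SVP in the gas phase. Treating the low modes after Grimme gives a barrier of 24.6 kcal/mol in free energy (low modes after Grimme, 1 atm) above the reactant at its lowest located minimum at ωB97M-V/def2-TZVP//B3LYP-D3(BJ)/def2-SVP in the gas phase. With the other standard state, the harmonic route arrives at a barrier of 24.8 kcal/mol in free energy (harmonic, 1 M) above the reactant at its lowest located minimum at ωB97M-V/def2-TZVP//B3LYP-D3(BJ)/def2-SVP in the gas phase. The Grimme route arrives at a barrier of 24.6 kcal/mol in free energy (low modes after Grimme, 1 M) above the reactant at its lowest located minimum at ωB97M-V/def2-TZVP//B3LYP-D3(BJ)/def2-SVP in the gas phase. For the level that supplied the geometries, going from electronic energy to free energy (harmonic, 1 M) at B3LYP-D3(BJ)/def2-SVP in the gas phase lowers the barrier, counted from the reactant at its lowest located minimum, by 4.0 kcal/mol.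

Next, keep the geometries and change the method. The barrier in electronic energy above the reactant at its lowest located minimum in the gas phase, always with the saddle point and the minima on both sides as optimised at B3LYP-D3(BJ)/def2-SVP, comes to 18.9 kcal/mol at B3LYP-D3(BJ)/def2-SVP, 28.1 kcal/mol at M06-2X/6-31G(d), 29.7 kcal/mol at M06-2X/def2-TZVP, 24.8 kcal/mol at PBE0-D3(BJ)/def2-TZVP and 28.8 kcal/mol at ωB97M-V/def2-TZVP. Taking each method in turn, in electronic energy in the gas phase, the change from B3LYP-D3(BJ)/def2-SVP to M06-2X/6-31G(d)//B3LYP-D3(BJ)/def2-SVP raises the barrier, counted from the reactant at its lowest located minimum, by 9.2 kcal/mol. Likewise, in electronic energy in the gas phase, the change from B3LYP-D3(BJ)/def2-SVP to M06-2X/def2-TZVP//B3LYP-D3(BJ)/def2-SVP raises the barrier, counted from the reactant at its lowest located minimum, by 10.8 kcal/mol. And in electronic energy in the gas phase, the change from B3LYP-D3(BJ)/def2-SVP to PBE0-D3(BJ)/def2-TZVP//B3LYP-D3(BJ)/def2-SVP raises the barrier, counted from the reactant at its lowest located minimum, by 5.9 kcal/mol.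

Continuum solvent goes last in these notes. Going from the gas phase to a conductor-like polarizable continuum model of acetonitrile at B3LYP-D3(BJ)/def2-SVP, in electronic energy, raises the barrier, counted from the reactant at its lowest located minimum, by 6.3 kcal/mol, while going from the gas phase to the SMD (solvation model based on density) continuum model of acetonitrile at B3LYP-D3(BJ)/def2-SVP, in electronic energy, raises the barrier, counted from the reactant at its lowest located minimum, by 4.9 kcal/mol. Going from the gas phase to a conductor-like polarizable continuum model of toluene at B3LYP-D3(BJ)/def2-SVP, in electronic energy, raises the barrier, counted from the reactant at its lowest located minimum, by 3.4 kcal/mol, while going from the gas phase to the SMD (solvation model based on density) continuum model of toluene at B3LYP-D3(BJ)/def2-SVP, in electronic energy, raises the barrier, counted from the reactant at its lowest located minimum, by 2.3 kcal/mol.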